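Which groups sit on the reacting atoms? In `C[C:4]#[N+:9][S-:3]` a methyl group sits on C4, and a triple bond joins C4 to N9, which bears a formal positive charge. N9 is joined in turn to S3, which bears a formal negative charge and carries no other group.

What stands on the other partner? In `C[C:7](C)=[CH:1]c1ccco1` two methyl groups sit on C7, and a double bond joins C7 to C1. C1 carries one hydrogen and a furan ring, attached through the ring carbon next to the ring oxygen. C7 carries no hydrogen.

What does the reaction make of these two? The step as drawn is `C[C:4]#[N+:9][S-:3].C[C:7](C)=[CH:1]c1ccco1>>C[C:4]1=[N:9][S:3][C@@H:1](c2ccco2)[C:7]1(C)C`. The two ends of the chain of three atoms, C4 and S3, each meet one carbon of the double bond: C4-C7 forms and S3-C1 forms, in the same step. C4-N9 drops to a double bond, and C7-C1 drops to a single bond. The bond between nitrogen and sulfur is drawn single on both sides, and the furan ring is drawn unchanged. The formal charges on N9 and S3 are gone in the product.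

What does the product look like? It has a new five-membered ring, made up of one sulfur, one nitrogen and three carbons. In that ring S3 stands between N9 and C1, and C7 stands between C4 and C1. C7 carries its two methyl groups and is bonded to C4 and C1. C1 carries its hydrogen and the furan ring, is bonded to S3 and C7, and is a stereocentre as drawn. C4 keeps its methyl group.

How high is the barrier for this step?

No structure was relaxed in a solvent: each number there rests on single points at the gas-phase geometries and is set against the gas phase; energies are electronic, at B3LYP-D3(BJ)/def2-SVP, the barrier counted from the complex of the two partners; 0.5 kcal/mol or less counts as about the same. The calculation finds a barrier of 17.9 kcal/mol in the gas phase.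

In acetonitrile the conductor-like model raises the barrier by 0.8 kcal/mol and SMD raises it by 1.2 kcal/mol.

In toluene the conductor-like model raises the barrier by 0.4 kcal/mol and SMD raises it by 1.2 kcal/mol: the first counts as about the same as in the gas phase.

Acetonitrile and toluene leave the barrier about where the other does, 0.4 kcal/mol apart, both in the conductor-like model.

Charges are IAO charges. The labelled atoms are C4, N9 and S3 of the first partner and C7 and C1 of the second, and at them C4-C7 and S3-C1 form, C4-N9 drops to a double bond and C7-C1 drops to a single bond. Signs aside, the labelled atoms bear 0.13 e less charge at the transition state than at the reactant end of the path. Of every 100 steps computed alike whose labelled atoms bear over 0.10 e less charge, signs aside, at the transition state, acetonitrile in the conductor-like model lowers the barrier in 31, leaves it about the same in 35 and raises it in 34: this step is one of the 34 with the higher barrier; in SMD acetonitrile raises this step's barrier.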